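Question: what does the step `C[CH:4](O)CC(N)[C:5](N)=[O:9]>>C[C:4]1(O)CC(N)[C:5]1(N)[OH:9]` do at its named atoms, and what is its barrier?

At the saddle point the reacting atoms C4, C5, O9 and H4 form a ring of four atoms. A carbon-carbon bond forms, a hydrogen-oxygen bond forms, a carbon-hydrogen bond breaks and a carbon-oxygen double bond becomes a single bond: this pattern the step shares with the other members of its class, steps that start from one molecule, all from two public data sets, all recomputed at one level. The class takes in which changing bonds share an atom and leaves out all else in a structure; in size the members go up to 10 non-hydrogen atoms.

The reactant is an open chain of five carbon atoms, with a primary amide at one end and a methyl group at the other. C4 is the carbon of a secondary alcohol: it bears the methyl group, a hydroxyl group, H4 and a methylene group. C5 is the amide carbon: it bears O9 as its carbonyl oxygen, an amino group, and the chain carbon that carries a further amino group. That chain carbon and the methylene group are bonded to each other, and these two atoms stand between C4 and C5 in the chain.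

In the step, C4-H4 breaks and O9-H4 forms. C4-C5 forms between the alcohol carbon and the amide carbon, and C5-O9 drops to a single bond. The new C4-C5 bond closes a ring of four carbon atoms in the product. C4 now bears the methyl group and its hydroxyl group; C5 bears its amino group and a new hydroxyl group, made of O9 and the former H4.

One level throughout, B3LYP-D3(BJ)/def2-SVP, geometries and harmonic frequencies included; 298.15 K, an ideal gas at 1 atm; in this class one molecule passes through the saddle point; each barrier is taken from the minimum at the reactant end of the path. The Gibbs free energy of activation is the electronic barrier plus the changes in zero-point energy and thermal enthalpy, plus the entropy term, which is minus the temperature times the change in entropy. This step's barrier: 80.6 kcal/mol in electronic energy, 78.5 kcal/mol in free energy; the correction is -2.1 kcal/mol. -2.3 kcal/mol is the median correction over 96 of the class's steps, and -3.3 kcal/mol to -1.1 kcal/mol holds four in five of them; the step told here lies inside that range. With 2.3 kcal/mol taken off, the electronic barrier met the barrier in free energy within 1.2 kcal/mol in at least four of five counted steps; the same serves for a further step of the class. Here: 80.6 kcal/mol less 2.3 kcal/mol leaves 78.3 kcal/mol, against 78.5 kcal/mol computed: 0.2 kcal/mol apart, inside the margin.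

How often such an estimate holds was counted on some computed cases of the class; for further cases it may hold less often.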